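What happens to the two molecules in this step, and how high is its barrier in the calculation?

Start with the groups that sit at the reacting atoms in the drawing: `[CH3:5][OH:7].C/[N:6]=[CH:9]/CC(F)(F)F>>[CH2:5]=[O:7].C[NH:6][CH2:9]CC(F)(F)F`. As drawn, from left to right, this step is an uncatalysed transfer of two hydrogens from an alcohol to an imine. The alcohol is methanol, `[CH3:5][OH:7]`: its carbon C5 bears three hydrogens, H5 among them, and its oxygen O7 bears H7. The imine is `C/[N:6]=[CH:9]/CC(F)(F)F`: its nitrogen N6 bears a methyl group, and its carbon C9 bears one hydrogen and a methylene group, and that methylene carries a trifluoromethyl group. Two bonds to hydrogen break, H5-C5 and O7-H7, and two form, H5-C9 and H7-N6. C5-O7 rises to a double bond, and C9-N6 drops to a single bond. The products carry what is new: in formaldehyde, `[CH2:5]=[O:7]`, C5 bears two hydrogens and O7 bears none, and in the secondary amine, `C[NH:6][CH2:9]CC(F)(F)F`, N6 bears a hydrogen and C9 has become a methylene carbon.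

Gas phase, electronic energies, barriers from the separated molecules; the geometries come from B3LYP-D3(BJ)/def2-SVP. Between B3LYP/def2-SVP and B3LYP-D3(BJ)/def2-SVP this step's barrier moves by -5.7 kcal/mol: from 25.4 kcal/mol to 19.7 kcal/mol. Its class, 92 steps computed alike, has a median of -6.3 kcal/mol for that change, with eight of ten from -7.8 kcal/mol to -5.1 kcal/mol: this step lies inside that span. For a next step computed alike expect the barrier at B3LYP-D3(BJ)/def2-SVP within 1.5 kcal/mol of its barrier at B3LYP/def2-SVP plus the class's median: in the class itself that held for eight of ten or more of the steps. This step's own barriers, 25.4 kcal/mol at B3LYP/def2-SVP and 19.7 kcal/mol at B3LYP-D3(BJ)/def2-SVP, differ by 5.7 kcal/mol; with the median added the sum reads 19.1 kcal/mol and misses by 0.6 kcal/mol: within the allowance. This step belongs to the 92 steps counted. With the geometries unchanged, a better level, ωB97M-V/def2-TZVP, gives this step a barrier of 30.9 kcal/mol.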